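Which bonds have to be made and broken in `C=C[C:4]#[N+:3][O-:6].C/[N:9]=[CH:2]/CC(F)F>>C=C[C:4]1=[N:3][O:6][C@H:2](CC(F)F)[N:9]1C`?

As drawn, from left to right, this step is a 1,3-dipolar cycloaddition of a nitrile oxide to an imine.

Two bonds have to be made, C4-N9 and O6-C2. No atom pair comes apart; what goes is one bond from each of two multiple bonds. The triple bond C4-N3 is drawn double on the product side, and N9-C2 drops to a single bond.

The partner `C=C[C:4]#[N+:3][O-:6]` is the nitrile oxide. Its C4 bears a vinyl group and is triple-bonded to N3; N3 carries a formal positive charge, and O6, bonded to N3, carries a formal negative one. The partner `C/[N:9]=[CH:2]/CC(F)F` is the imine. Its N9 carries a methyl group, and its C2 carries one hydrogen and a methylene group leading on to a carbon with two fluorines and one hydrogen.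

The product `C=C[C:4]1=[N:3][O:6][C@H:2](CC(F)F)[N:9]1C` is a single neutral molecule: a five-membered ring of C4, N3, O6, C2 and N9 with no formal charges. N9 now has three carbon neighbours: C4, C2 and the methyl carbon. C2 now has four different neighbours, namely O6, N9, its hydrogen and the fluorinated side chain, and is drawn as a stereocentre of one defined configuration.

Electronic energies in the gas phase are used throughout; by reaction energy is meant the difference between the separate, relaxed molecules of the two sides; only the level of the energy changes: the geometries are those of B3LYP-D3(BJ)/def2-SVP.

This step's reaction energy reads -40.1 kcal/mol at B3LYP-D3(BJ)/def2-SVP and -32.9 kcal/mol at B3LYP-D3(BJ)/def2-TZVP, a shift of +7.2 kcal/mol.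

In this class, with 74 steps counted, the median shift is +5.4 kcal/mol and eight of ten fall between +4.2 kcal/mol and +6.8 kcal/mol; this step is among those counted and lies over that span.

As to a further step of the class, the reaction energy at B3LYP-D3(BJ)/def2-TZVP is estimated as the one at B3LYP-D3(BJ)/def2-SVP plus 5.4 kcal/mol, with a margin of 1.4 kcal/mol, as far as that span reaches from the median; such a margin covers the move from one level to the other and says nothing of the error left at the second.

Applied to this step, the rule turns -40.1 kcal/mol into -34.7 kcal/mol (plus 5.4 kcal/mol); the value computed at B3LYP-D3(BJ)/def2-TZVP is -32.9 kcal/mol; the difference, 1.8 kcal/mol, is outside the margin. On the same geometries the more reliable ωB97M-V/def2-TZVP gives this step a reaction energy of -44.4 kcal/mol.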